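`C[C:7]#[N+:8][CH-:2]/[C:3](C1OCCO1)=[N:5]/C`

Which bonds, C7-N5 among them, have to be made and broken in `C[C:7]#[N+:8][CH-:2]/[C:3](C1OCCO1)=[N:5]/C>>C[c:7]1[n:8][cH:2][c:3](C2OCCO2)[n:5]1C`, and what stands at the reacting atoms?

The step drawn here, read from left to right, is a ring closure of a C-imidoyl nitrile ylide to an imidazole.

C7-N5 forms, and it is the one new connection between atoms; no connection between atoms is broken. The reactant is an open chain. C7 carries a methyl group and is triply bonded to N8, which bears the formal positive charge. N8 is joined to C2, which carries one hydrogen and the formal negative charge. C2 is joined to C3, which carries a dioxolane ring and is doubly bonded to N5, and N5 carries a methyl group. The product is a neutral imidazole, a five-membered ring of three carbons and two nitrogens. Written with localised bonds, it has C7-N8 as a double bond, while C2-C3 rises to a double bond and C3-N5 drops to a single bond. In this product N5 has three carbon neighbours, C3, C7 and its methyl carbon, and N8 has two, C2 and C7. C7 has three neighbours as well: N5, N8 and its methyl carbon.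

Each reaction energy is taken between the reactant and the product, each at its lowest located minimum; all energies are electronic energies in the gas phase; both levels are run on one set of geometries, from B3LYP-D3(BJ)/def2-SVP. At B3LYP/def2-SVP this step's reaction energy is -62.3 kcal/mol; at B3LYP-D3(BJ)/def2-SVP it is -63.8 kcal/mol, a shift of -1.5 kcal/mol. In this class, with 43 steps counted, the shift has its median at -2.1 kcal/mol; -2.8 kcal/mol to -0.8 kcal/mol holds eight of ten; among those counted, this step lies inside that span. For a further step in this class, take 2.1 kcal/mol off the value at B3LYP/def2-SVP, and the result estimates that step's reaction energy at B3LYP-D3(BJ)/def2-SVP, give or take 1.3 kcal/mol, that span's farthest reach from its median; the margin tells how well the one level can stand in for the other in this class, not how accurate either is. Applied to this step, the rule turns -62.3 kcal/mol into -64.4 kcal/mol (less 2.1 kcal/mol); the value computed at B3LYP-D3(BJ)/def2-SVP is -63.8 kcal/mol, 0.6 kcal/mol away, inside the margin.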